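`CC(C)/[CH:5]=[S+:8]/[O-:3].CC/[CH:7]=[CH:6]\C>>CC[C@H:7]1[O:3][S:8][C@H:5](C(C)C)[C@H:6]1C`

`CC(C)/[CH:5]=[S+:8]/[O-:3].C/[CH:6]=[CH:7]\OC(F)(F)F>>CC(C)[C@H:5]1[S:8][O:3][C@H:7](OC(F)(F)F)[C@@H:6]1C`

As drawn, from left to right, either reaction is a 1,3-dipolar cycloaddition of a sulfine (a thiocarbonyl oxide) to an alkene.

In the ethyl member and in the trifluoromethoxy member alike, the dipole is the same molecule: a sulfine in which C5 carries an isopropyl group and a hydrogen, C5 is double-bonded to S8, and S8 bears O3. As drawn, S8 has a formal positive charge and O3 a formal negative charge. The alkene in each member has its double bond between C6 and C7, and C6 carries a methyl group. Two bonds form: C5-C6 joins the carbon end of the dipole to C6, and O3-C7 joins its oxygen end to C7. C5-S8 drops to a single bond, and C6-C7 drops to a single bond. No bond breaks in the drawing. The one group that is changed sits on C7, an atom that gains a bond: the ethyl member has an ethyl group there, the trifluoromethoxy member a trifluoromethoxy group, attached through its own oxygen atom. Each product is a neutral five-membered ring of O3, S8, C5, C6 and C7, in which S8 links O3 to C5, C5 carries the isopropyl group, C6 the methyl group and C7 the group of its member.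

One set of geometries, from B3LYP-D3(BJ)/def2-SVP, serves both levels; either member's barrier starts from the separated molecules; the barriers are given in electronic energy, in the gas phase; a gap is called only where it is larger than 1.0 kcal/mol.

At B3LYP/def2-SVP one finds a barrier of 18.2 kcal/mol for the ethyl member and of 19.2 kcal/mol for the trifluoromethoxy member; at 1.0 kcal/mol apart the two are too close to call.

For the ethyl member the barrier at B3LYP-D3(BJ)/def2-SVP is 7.8 kcal/mol, for the trifluoromethoxy member it is 9.3 kcal/mol; the ethyl member's is the lower by 1.5 kcal/mol.

Going from B3LYP/def2-SVP to B3LYP-D3(BJ)/def2-SVP, the barrier of the ethyl member moves by -10.4 kcal/mol, that of the trifluoromethoxy member by -9.9 kcal/mol; the trifluoromethoxy member's barrier less the ethyl member's makes a gap of +1.0 kcal/mol before the change and of +1.5 kcal/mol after, a move of 0.5 kcal/mol.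

With 436 pairs of 356 reactions of this class counted, the same change of level moves a barrier by 10.2 kcal/mol in the median and a pair's gap by 0.6 kcal/mol, sizes without sign; eight of ten gaps move by 1.1 kcal/mol or less; of the 280 pairs whose gap is called at B3LYP/def2-SVP, the order at B3LYP-D3(BJ)/def2-SVP is the same in 250, the reverse in none and too close to call in 30; this pair is one of those counted.

Should a further pair of this class come up, the estimate of the gap at B3LYP-D3(BJ)/def2-SVP is the gap at B3LYP/def2-SVP, to within 1.1 kcal/mol in eight cases of ten; against a gap's 0.6 kcal/mol, a barrier's own median move is 10.2 kcal/mol: twice as much or more; these numbers are on the change of level alone, not on how true either level is.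

For this pair the gap's move is 0.5 kcal/mol: within the 1.1 kcal/mol that covers eight cases of ten; at B3LYP/def2-SVP the two are too close to call; at B3LYP-D3(BJ)/def2-SVP the ethyl member has the lower barrier.

How often such an estimate holds was counted on some computed cases of the class; for further cases it may hold less often.

A basis as small as def2-SVP describes oxidised sulfur poorly. The barriers are better taken from ωB97M-V/def2-TZVP, which on the same geometries gives 18.7 kcal/mol for the ethyl member and 21.0 kcal/mol for the trifluoromethoxy member.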